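Study notes on one step, `C[C:5]1(C)[C:8](=O)[CH:7]=[C:3]1[N+](=O)[O-]>>C[C:5](C)=[C:3]([N+](=O)[O-])[CH:7]=[C:8]=O`.

The forecaster's first thought on seeing these structures: a four-membered ring should open here and give back the energy stored in it. Before going on, I read off what is drawn. The ring on the left holds four carbons: C5, C8, C7 and C3. C5 carries two methyl groups, C8 is the carbonyl carbon, C7 bears one hydrogen, and C3 bears the nitro group and a double bond to C7. On the right the ring is gone. C8-C5 breaks. C3-C5 rises to a double bond, C8-C7 rises to a double bond, and C7-C3 drops to a single bond. So C8 ends as the middle carbon of the ketene, and C5 and C3 share an alkene that holds the two methyl groups and the nitro group. The oxygen on C8 stays doubly bonded on both sides.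

The step drawn here, read from left to right, is an electrocyclic ring opening of a cyclobutenone to a vinylketene.

The forecaster reasoned that opening the four-membered ring would supply the driving force, and it thought the cost of making a ketene would offset part of that. It reasoned that the two methyl groups on C5 should lower the barrier relative to the unsubstituted ring, since they would end up on a well-substituted alkene. The forecaster judged the nitro group on C3 to have two opposing effects. It would slightly reduce the push from the developing pi system, and it could also stabilise the transition state through conjugation with the developing alkene. The forecaster expected a barrier somewhat below that of a bare cyclobutenone, and it judged the opening to be thermally accessible yet not facile. On geometry, the forecaster expected the ring bond between C8 and C5 to be stretched substantially at the transition state but still uncleaved. It also expected the carbonyl and the alkene to be reorganised to a matching degree. That would make the transition state central.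

Three things to track from here: the length of the breaking bond, the bond orders around the ring, and the height of the climb.

First the saddle point itself. The calculation locates it with a single imaginary frequency of 537i cm-1, and the path runs in one stage.

How long is the breaking bond at the top? It runs from C8-C5 at 1.58 Å at the reactant end of the path to C8-C5 at 2.08 Å at the transition state. The forecast of 2.10 Å for C8-C5 came out 0.02 Å too long, which counts as a hit.

Next come the four bonds on the list, and a note on terms for them. By bond order is meant the Wiberg bond order in the IAO basis, by charge the IAO charge, at B3LYP-D3(BJ)/def2-SVP. The optimised structure carries a C8-C5 bond order of 0.41 at the transition state and a C8-C7 bond order of 1.30. The pair around C3 has a C3-C5 bond order of 1.25 and a C7-C3 bond order of 1.41. For the breaking bond, C8-C5 has made 56% of its change in bond order. The blind forecast that the transition state would be central holds: the saddle point is central.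

Where does the charge sit at the two ends of the breaking bond? The carbonyl carbon has a charge of 0.38 e on C8 at the reactant end of the path and a charge of 0.39 e on C8 at the transition state. The carbon with the two methyl groups has a charge of 0.00 e on C5 at the reactant end of the path and a charge of -0.01 e on C5 at the transition state.

Now the energies. What follows is electronic energy at M06-2X/def2-TZVP on geometries from B3LYP-D3(BJ)/def2-SVP in the gas phase wherever nothing else is named, with each barrier counted from the reactant at its lowest located minimum. Comparing the two sides of the drawn step, the calculation has a -7.2 kcal/mol reaction energy in electronic energy between the separate, relaxed molecules of the two sides at M06-2X/def2-TZVP//B3LYP-D3(BJ)/def2-SVP in the gas phase.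

What does a continuum medium do to the barrier? Going from the gas phase to a conductor-like polarizable continuum model of toluene at B3LYP-D3(BJ)/def2-SVP, in electronic energy, moves the barrier, counted from the reactant at its lowest located minimum, by 0.6 kcal/mol, which counts as about the same. Next, going from the gas phase to the SMD (solvation model based on density) continuum model of toluene at B3LYP-D3(BJ)/def2-SVP, in electronic energy, moves the barrier, counted from the reactant at its lowest located minimum, by 0.8 kcal/mol, which counts as about the same. Then, going from the gas phase to a conductor-like polarizable continuum model of acetonitrile at B3LYP-D3(BJ)/def2-SVP, in electronic energy, moves the barrier, counted from the reactant at its lowest located minimum, by 1.0 kcal/mol, which counts as about the same. Lastly, going from the gas phase to the SMD (solvation model based on density) continuum model of acetonitrile at B3LYP-D3(BJ)/def2-SVP, in electronic energy, raises the barrier, counted from the reactant at its lowest located minimum, by 1.2 kcal/mol.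

The final question is how high the climb stands across the functionals. With the saddle point and the minima on both sides kept as optimised at B3LYP-D3(BJ)/def2-SVP, the barrier in electronic energy above the reactant at its lowest located minimum in the gas phase comes to 24.6 kcal/mol at B3LYP-D3(BJ)/def2-SVP, 27.7 kcal/mol at M06-2X/6-311+G(d,p), 27.1 kcal/mol at PBE0-D3(BJ)/def2-SVP, 29.5 kcal/mol at ωB97X-D/6-311+G(d,p) and 27.5 kcal/mol at M06-2X/def2-TZVP. The blind forecast of 27.0 kcal/mol for the barrier in electronic energy above the reactant at its lowest located minimum at M06-2X/def2-TZVP//B3LYP-D3(BJ)/def2-SVP in the gas phase came out 0.5 kcal/mol too low, which counts as a hit.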